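`CO/[CH:9]=[CH:6]/[C:3](C)=[CH:2]\[CH3:1]`

A methoxy group sits on C9, at one end of a chain of five carbons, and C6 next to it carries one hydrogen. A methyl group sits on C3, in the middle of the chain. C2 carries one hydrogen, and C1 at the other end is itself a methyl carbon, with H1 as one of its three hydrogens. The step as drawn, with these labels, is `CO/[CH:9]=[CH:6]/[C:3](C)=[CH:2]\[CH3:1]>>CO[CH2:9]/[CH:6]=[C:3](/C)[CH:2]=[CH2:1]`. As drawn, from left to right, this step is a [1,5]-sigmatropic hydrogen shift. H1 leaves C1 and arrives on C9: the H1-C1 bond breaks and the H1-C9 bond forms. In the same step C1-C2 rises to a double bond, C2-C3 drops to a single bond, C3-C6 rises to a double bond and C6-C9 drops to a single bond. C9 then carries two hydrogens beside its methoxy group, and C1 has become a methylene end.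

The saddle point and the minima on both sides were optimised at B3LYP-D3(BJ)/def2-SVP in the gas phase, and every other level is a single point on those geometries. How high is the barrier at each level, what is the reaction energy at each, and how far does each barrier stand from the one at the geometry's own level? Unless something else is named, an energy here is an electronic energy at B3LYP-D3(BJ)/def2-SVP in the gas phase and a barrier is counted from the reactant at its lowest located minimum.

The geometry's own level comes with a 40.2 kcal/mol barrier at B3LYP-D3(BJ)/def2-SVP in the gas phase, in electronic energy, above the reactant at its lowest located minimum. The first single point carries a 43.6 kcal/mol barrier at M06-2X/def2-TZVP//B3LYP-D3(BJ)/def2-SVP in the gas phase, in electronic energy, above the reactant at its lowest located minimum. The next single point shows a 39.3 kcal/mol barrier at PBE0-D3(BJ)/def2-TZVP//B3LYP-D3(BJ)/def2-SVP in the gas phase, in electronic energy, above the reactant at its lowest located minimum. Three levels remain, which share a functional and differ in basis set. The first of them shows a 42.0 kcal/mol barrier at ωB97X-D/def2-SVP//B3LYP-D3(BJ)/def2-SVP in the gas phase, in electronic energy, above the reactant at its lowest located minimum. The second carries a 43.0 kcal/mol barrier at ωB97X-D/def2-TZVP//B3LYP-D3(BJ)/def2-SVP in the gas phase, in electronic energy, above the reactant at its lowest located minimum. The third comes with a 42.3 kcal/mol barrier at ωB97X-D/6-311+G(d,p)//B3LYP-D3(BJ)/def2-SVP in the gas phase, in electronic energy, above the reactant at its lowest located minimum.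

Now the product side of the step, in the same order of levels. The calculation gives a reaction energy of 8.9 kcal/mol at B3LYP-D3(BJ)/def2-SVP in the gas phase, in electronic energy, between the reactant and the product, each at its lowest located minimum. The two single points that open the order carry a reaction energy of 7.7 kcal/mol at M06-2X/def2-TZVP//B3LYP-D3(BJ)/def2-SVP in the gas phase, in electronic energy, between the reactant and the product, each at its lowest located minimum, and then a reaction energy of 8.6 kcal/mol at PBE0-D3(BJ)/def2-TZVP//B3LYP-D3(BJ)/def2-SVP in the gas phase, in electronic energy, between the reactant and the product, each at its lowest located minimum. The three levels that share a functional show a reaction energy of 8.8 kcal/mol at ωB97X-D/def2-SVP//B3LYP-D3(BJ)/def2-SVP in the gas phase, in electronic energy, between the reactant and the product, each at its lowest located minimum, then a reaction energy of 7.8 kcal/mol at ωB97X-D/def2-TZVP//B3LYP-D3(BJ)/def2-SVP in the gas phase, in electronic energy, between the reactant and the product, each at its lowest located minimum, and then a reaction energy of 7.1 kcal/mol at ωB97X-D/6-311+G(d,p)//B3LYP-D3(BJ)/def2-SVP in the gas phase, in electronic energy, between the reactant and the product, each at its lowest located minimum.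

What remains is the distance of each barrier from the one at the geometry's own level. Taking the levels in the same order, with B3LYP-D3(BJ)/def2-SVP as the reference, M06-2X/def2-TZVP//B3LYP-D3(BJ)/def2-SVP gives a barrier, counted from the reactant at its lowest located minimum, that is 3.4 kcal/mol higher, in electronic energy in the gas phase. For the second single point, with B3LYP-D3(BJ)/def2-SVP as the reference, PBE0-D3(BJ)/def2-TZVP//B3LYP-D3(BJ)/def2-SVP moves the barrier, counted from the reactant at its lowest located minimum, by no more than 0.9 kcal/mol, in electronic energy in the gas phase: the two values count as about the same. In the group that shares a functional, with B3LYP-D3(BJ)/def2-SVP as the reference, ωB97X-D/def2-SVP//B3LYP-D3(BJ)/def2-SVP gives a barrier, counted from the reactant at its lowest located minimum, that is 1.8 kcal/mol higher, in electronic energy in the gas phase. On the next basis set, with B3LYP-D3(BJ)/def2-SVP as the reference, ωB97X-D/def2-TZVP//B3LYP-D3(BJ)/def2-SVP gives a barrier, counted from the reactant at its lowest located minimum, that is 2.8 kcal/mol higher, in electronic energy in the gas phase. On the last basis set, with B3LYP-D3(BJ)/def2-SVP as the reference, ωB97X-D/6-311+G(d,p)//B3LYP-D3(BJ)/def2-SVP gives a barrier, counted from the reactant at its lowest located minimum, that is 2.1 kcal/mol higher, in electronic energy in the gas phase.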